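A methyl group and an imine nitrogen bearing one hydrogen sit on each of the two reacting carbon atoms in `[H]/N=[CH:4]\C.[H]/N=[C:2](\C)[NH2:3]>>[H]/N=[C:4](C)/[C:2](C)=N/[H].[NH3:3]`. The bonds that change in this step: a carbon-carbon bond forms, a hydrogen-nitrogen bond forms, a carbon-hydrogen bond breaks and a carbon-nitrogen bond breaks; the members of its class, steps that start from two molecules, drawn from a public data set and recomputed here, share this pattern. The class takes in which changing bonds share an atom and leaves out all else in a structure; in size the members go up to 10 non-hydrogen atoms.

What tells the two molecules apart? It is the third group on the reacting carbon. The first molecule is a neutral, open-chain imine, and its C4 carries the hydrogen H4. The second is a neutral, open-chain amidine: its C2 carries an amino group, whose nitrogen N3 bears two hydrogens of its own.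

Which atoms exchange partners? C4-H4 breaks and N3-H4 forms, which hands H4 from carbon to nitrogen. C2-N3 breaks and C2-C4 forms, which joins the two carbon skeletons. At the saddle point C2, C4, H4 and N3 are the reacting atoms, and they form a ring of four atoms.

What is new in the products? One product is a diimine with a chain of four carbon atoms, in which C4 bears C2 in place of H4 and C2 bears C4 in place of the amino group. The other is ammonia, made of N3, its two hydrogens and H4.

The geometries come from B3LYP-D3(BJ)/def2-SVP; the barriers, electronic energies in the gas phase, count from the separated molecules. Between B3LYP-D3(BJ)/def2-SVP and ωB97M-V/def2-TZVP this step's barrier moves by +5.6 kcal/mol: from 69.5 kcal/mol to 75.1 kcal/mol. For that change the class's median is +4.6 kcal/mol over 130 steps computed alike; eight of ten lie between +3.1 kcal/mol and +6.4 kcal/mol; this step lies inside that span. For a next step of this class computed alike, add the class's median to its barrier at B3LYP-D3(BJ)/def2-SVP and allow 1.8 kcal/mol either way for the barrier at ωB97M-V/def2-TZVP: eight of ten or more of the counted steps lay inside. For this step the sum of 69.5 kcal/mol and the median is 74.1 kcal/mol; the barrier at ωB97M-V/def2-TZVP is 75.1 kcal/mol, 1.0 kcal/mol away, within the allowance; without the median the distance is 5.6 kcal/mol. This step is one of the 130 steps counted.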